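The ring of atoms in which the bonds change holds six reacting atoms in the step `C[C:6]([CH:2]=[CH2:5])=[CH2:8].O=C1C=C(F)C(=O)[CH:7]=[CH:4]1>>C[C:6]1=[CH:2][CH2:5][C@@H:4]2C(=O)C=C(F)C(=O)[C@@H:7]2[CH2:8]1`. As drawn, from left to right, this step is a Diels-Alder reaction. Two molecules stand on the left side. The first is an open chain of four carbons, with the double bonds C5-C2 and C6-C8 joined through the single bond C2-C6. C5 and C8 are the methylene ends of this chain, and a methyl group sits on C6. The second molecule is a six-membered ring with two carbonyl groups facing each other across the ring and a fluorine on one ring carbon. Its double bond C4-C7 joins two carbons that each bear one hydrogen. A carbonyl group stands on each of C4 and C7, and the carbonyl group on C7 is the one next to the fluorine-bearing carbon. The right side holds a single molecule with two six-membered rings that share C4-C7. Two bonds are new on this side: C5-C4 forms and C8-C7 forms. No bond between two atoms is gone. C4-C7, C5-C2 and C6-C8 each drop to a single bond, and C2-C6 rises to a double bond. The methyl group stands on C6, at this new double bond. C4 and C7 are drawn as stereocentres, each with one hydrogen. The class is one in which two molecules become one; the geometries, the harmonic frequencies and the energies all come from one level, B3LYP-D3(BJ)/def2-SVP in the gas phase; both reaction energies are differences between the separate, relaxed molecules of the two sides, product side less reactant side. A correction of +4.8 kcal/mol leads from this step's reaction energy of -44.6 kcal/mol in electronic energy to -39.8 kcal/mol with zero-point energy. The correction is a change in zero-point energy, the energy that every vibration keeps even at absolute zero: one molecule made from two has more vibrations than the two had together. Taking every class together, over 22,029 computed steps in which two molecules become one, none larger than 28 non-hydrogen atoms, +4.5 kcal/mol is the median correction, and from +3.4 kcal/mol to +5.6 kcal/mol lie four in five; for a step whose class is not counted, that gives: electronic reaction energy plus 4.5 kcal/mol, margin 1.1 kcal/mol. That count is mostly of cycloadditions, though, and a whole class of any kind can lie outside its margin. The 4,083 steps counted for this class have their median correction at +5.1 kcal/mol, and four in five of the corrections lie between +3.6 kcal/mol and +5.6 kcal/mol; this step's own correction lies inside that range. The reaction energy with zero-point energy of a further step of this class is estimated by its electronic reaction energy plus 5.1 kcal/mol, the margin being 1.5 kcal/mol, as far as that range reaches from the median; the margins told here describe the correction's spread, not the reaction energy's accuracy. Worked on this step, the rule by the count of molecules gives -40.1 kcal/mol; computed: -39.8 kcal/mol; 0.3 kcal/mol apart, inside the count's margin of 1.1 kcal/mol. With the class's median instead, -44.6 kcal/mol plus 5.1 kcal/mol makes -39.5 kcal/mol, 0.3 kcal/mol away from the computed -39.8 kcal/mol, inside the class's margin of 1.5 kcal/mol; on this step neither rule is the closer.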